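Question: the diene `C=CC(=C)C#N` and the dienophile `CN1C(=O)C=CC1=O` can combine by an endo or an exo approach; which of the two has what barrier, and what sets the two transition states apart?

Begin with the groups on the reacting atoms, read off the labelled reaction `N#C[C:3]([CH:2]=[CH2:6])=[CH2:5].CN1C(=O)[CH:7]=[CH:4]C1=O>>CN1C(=O)[C@H:7]2[CH2:6][CH:2]=[C:3](C#N)[CH2:5][C@H:4]2C1=O`. In the diene, C3 bears the cyano group and is joined to C2, which bears a hydrogen. C5 and C6 are the two methylene ends, C5 on C3 and C6 on C2. In the other molecule, C7 and C4 are the two carbons of the ring double bond, and each of them stands next to one carbonyl group of the imide. The imide nitrogen carries a methyl group.

The fork lies in the name of the approach and nowhere in the bonds. In both paths C6-C7 forms and C5-C4 forms. C6-C2, C3-C5 and C7-C4 each drop to a single bond, and C2-C3 rises to a double bond. The reacting atoms form a ring of six atoms at the transition state. The endo path ends in `CN1C(=O)[C@H]2CC=C(C#N)C[C@H]2C1=O`, the exo path in `CN1C(=O)[C@H]2CC(C#N)=CC[C@H]2C1=O`. These drawings are mirror images, and each path gives both enantiomers.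

From the structures alone the forecaster reasoned that the endo approach would let the two imide carbonyl groups interact with the inner carbons of the diene. It reasoned that the exo approach would offer no such help. The forecaster thought that the cyano group would add nothing in the way of either approach, and that it would weaken the extra interaction somewhat by drawing electron density from the inner carbons. The forecaster expected that the endo path would have the lower barrier, by a small but clear gap.

A word on the convention before any energy: energies are given in electronic energy at ωB97M-V/def2-TZVP//B3LYP-D3(BJ)/def2-SVP in the gas phase, unless something else is named, and a barrier is counted from the separated molecules. Now the order of the two barriers. The blind forecast that the endo path would have the lower barrier holds: the barrier in electronic energy above the separated molecules at ωB97M-V/def2-TZVP//B3LYP-D3(BJ)/def2-SVP in the gas phase on the endo path, 11.9 kcal/mol, is lower than that on the exo path, 15.3 kcal/mol. On the size of the gap, the blind forecast of 1.5 kcal/mol for the gap by which the endo path would lie below the other, both barriers taken in electronic energy above the separated molecules at ωB97M-V/def2-TZVP//B3LYP-D3(BJ)/def2-SVP in the gas phase, came out 1.9 kcal/mol too small, which counts as a hit.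

Next, follow each path to its saddle point. The optimised endo structure shows C6-C7 at 2.33 Å and C5-C4 at 2.24 Å at the endo transition state. Its exo counterpart has C6-C7 at 2.37 Å and C5-C4 at 2.24 Å at the exo transition state. For words on how far bonds have changed, bond orders are Wiberg bond orders in the IAO basis and charges are IAO charges, at B3LYP-D3(BJ)/def2-SVP. On the position along the path, the transition state is early in both paths.

Setting the two paths side by side, the barrier in electronic energy above the separated molecules at ωB97M-V/def2-TZVP//B3LYP-D3(BJ)/def2-SVP in the gas phase of the endo path lies 3.4 kcal/mol below that of the exo path. The verdict of the calculation is that the endo path is favoured over the exo path, of the paths computed.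

What sets the two transition states apart? Much is shared: the two paths are about the same in the C5-C4 distance, the charge on C6, the charge on C5, the charge on C7 and the charge on C4, all at the transition state. The one forming bond left to ask about is C6-C7, and here C6-C7 at the exo transition state, 2.37 Å, is longer than that bond at the endo transition state, 2.33 Å.

The product side comes next. In the calculation, the reaction energy in electronic energy between the separate, relaxed molecules of the two sides at ωB97M-V/def2-TZVP//B3LYP-D3(BJ)/def2-SVP in the gas phase on the endo path, -51.8 kcal/mol, is lower than that on the exo path, -50.1 kcal/mol. Since enantiomers have the same energy, this gap can only come from the conformers computed.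

Finally the same comparison of barriers at the level of the geometries themselves: the barrier in electronic energy above the separated molecules at B3LYP-D3(BJ)/def2-SVP in the gas phase on the endo path, 4.5 kcal/mol, is lower than that on the exo path, 8.4 kcal/mol.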